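`Fc1ccccc1[C:4]#[N+:5][S-:8].FC(F)(F)[C:9]#[CH:3]>>Fc1ccccc1-[c:4]1[n:5][s:8][cH:3][c:9]1C(F)(F)F`

`CC(C)(C)[C:4]#[N+:5][S-:8].FC(F)(F)[C:9]#[CH:3]>>CC(C)(C)[c:4]1[n:5][s:8][cH:3][c:9]1C(F)(F)F`

Read from left to right, both reactions drawn here are of one class: each is a 1,3-dipolar cycloaddition of a nitrile sulfide to an alkyne.

The 2-fluorophenyl member and the tert-butyl member share the same reacting core. The alkyne is the same molecule in both: a terminal alkyne whose C3 carries a hydrogen and whose C9 carries a trifluoromethyl group. The other partner is a nitrile sulfide, a chain of three atoms: C4 is triple-bonded to N5, which bears the plus charge, and N5 is singly bonded to S8, which bears the minus charge. Two new bonds form, C4-C9 and S8-C3, and no bond breaks. The two ends of the chain are thereby tied to the two alkyne carbons. C4-N5 and C9-C3 are drawn as triple bonds in the reactants and stand as ring bonds in the products.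

The one thing changed is the group on C4. In the 2-fluorophenyl member it is a benzene ring with a fluorine on the carbon next to the point of attachment. In the tert-butyl member it is a carbon holding three methyl groups. In each case the group sits directly on an atom that gains a new bond, and it stays there through the reaction.

Each product is an isothiazole, a five-membered ring with nitrogen and sulfur side by side. Round the ring the atoms run C4, N5, S8, C3, C9. The trifluoromethyl group stands on C9, next to the carbon carrying the changed group, and the hydrogen stands on C3, next to sulfur.

The kind of energy and the medium stay the same throughout: electronic energy, in the gas phase; a barrier means, for both members, the height above the separated molecules; no structure is optimised anew for either level: the geometries are those of B3LYP-D3(BJ)/def2-SVP; a gap is called only where it is larger than 1.0 kcal/mol.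

At M06-2X/def2-TZVP, the 2-fluorophenyl member has a barrier of 8.5 kcal/mol and the tert-butyl member one of 9.5 kcal/mol; with 1.0 kcal/mol between the two, the barriers are too close to call.

The 2-fluorophenyl member's barrier stands at 6.3 kcal/mol and the tert-butyl member's at 7.9 kcal/mol at ωB97M-V/def2-TZVP; the gap is 1.6 kcal/mol, and the lower barrier is the 2-fluorophenyl member's.

The barriers move by -2.2 kcal/mol for the 2-fluorophenyl member and by -1.6 kcal/mol for the tert-butyl member between M06-2X/def2-TZVP and ωB97M-V/def2-TZVP; taken as the tert-butyl member's barrier less the 2-fluorophenyl member's, the gap is +1.0 kcal/mol at M06-2X/def2-TZVP and +1.6 kcal/mol at ωB97M-V/def2-TZVP, a move of 0.6 kcal/mol.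

Among 363 counted pairs that 281 reactions of the class form, a gap moves by 0.1 kcal/mol in the median where a barrier moves by 1.9 kcal/mol (sizes alone), and by 0.4 kcal/mol or less in eight pairs of ten; among the 131 pairs with a called gap at M06-2X/def2-TZVP the order is the same at ωB97M-V/def2-TZVP for 108, the other way round for none and too close to call for 23; the count holds this pair too.

For a further pair of this class, take the gap at M06-2X/def2-TZVP as the estimate of the gap at ωB97M-V/def2-TZVP, usually to within 0.4 kcal/mol; a barrier by itself moves by 1.9 kcal/mol in the median, at least twice as far as a gap (0.1 kcal/mol); these numbers are on the change of level alone, not on how true either level is.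

The gap of this pair moves by 0.6 kcal/mol, which lies beyond the 0.4 kcal/mol of eight in ten; at M06-2X/def2-TZVP the two are too close to call; at ωB97M-V/def2-TZVP the 2-fluorophenyl member has the lower barrier.

How often such an estimate holds was counted on some computed cases of the class; for further cases it may hold less often.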